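Let us start where the forecaster starts, with nothing on the board but `[H]/[N:7]=[C:1]([O:9]C)/[CH:5]=[C:4](/C)N>>C[O:9][C:4](C)(N)[CH:5]=[C:1]=[NH:7]`. The forecaster thought of a methoxy oxygen that would have to travel from one end of a three-carbon unit to the other.

We can read the bookkeeping off the drawing ourselves. In `[H]/[N:7]=[C:1]([O:9]C)/[CH:5]=[C:4](/C)N` the oxygen O9 sits on C1, the carbon that also carries the imine nitrogen N7. C5 is the carbon between C1 and C4, and C4 bears a methyl group and an amino group. In `C[O:9][C:4](C)(N)[CH:5]=[C:1]=[NH:7]` the oxygen is on C4. So C1-O9 breaks and C4-O9 forms. The atoms C1, C5, C4 and O9 close a ring of four atoms at the transition state.

Now the reasoning toward the guesses. The forecaster pictured the transition state as an alkoxide held between the two end carbons of an allyl-like cation. It reasoned that the two nitrogens would spread the charge, and that this should keep the barrier within bounds. The forecaster judged that the product would give up the conjugation of the starting material, so that the step should cost energy. From a bridged and charge-separated transition state on such a path it expected a high barrier. The forecaster argued that the saddle point should then lie late. It expected both partial carbon-oxygen bonds to be long, with the oxygen bridging the two termini. In a late arrangement the breaking bond should be the longer of the two.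

We turn to the geometry, the thing nearest to the drawing. The calculation gives a C1-O9 distance of 1.39 Å at the reactant end of the path, our reference for the bond that has to go. For the bond to be made it gives a C4-O9 distance of 1.44 Å at the product end of the path. Between these two ends, the saddle point shows 1.95 Å for C4-O9 and 1.69 Å for C1-O9 at the transition state.

How far along are the two bonds there? A word on terms: by bond order is meant the Wiberg bond order in the IAO basis, by charge the IAO charge, at B3LYP-D3(BJ)/def2-SVP. The calculation gives a C4-O9 bond order of 0.37 at the transition state and a C1-O9 bond order of 0.55. In terms of progress, C4-O9 has made 40% of its change in bond order, and C1-O9 has made 45% of its change in bond order. For the pair, C1-O9 and C4-O9 are about equally far along at the transition state. As for the course of the whole path, along the path the bonds change in one stage.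

What happens to the charges while the oxygen is in transit? On the receiving carbon the calculation gives 0.16 e on C4 at the reactant end of the path and 0.33 e on C4 at the transition state. On the oxygen we find -0.36 e on O9 at the reactant end of the path and -0.41 e on O9 at the transition state.

Now the energy, and our convention for it: the level is ωB97M-V/def2-TZVP//B3LYP-D3(BJ)/def2-SVP in the gas phase and the energies are given in electronic energy, unless something else is named; a barrier is counted from the minimum at the reactant end of the path. For the climb, the calculation gives a barrier of 58.9 kcal/mol in electronic energy above the minimum at the reactant end of the path at ωB97M-V/def2-TZVP//B3LYP-D3(BJ)/def2-SVP in the gas phase. For the step from end to end it gives a reaction energy of 23.3 kcal/mol in electronic energy between the minima at the two ends of the path at ωB97M-V/def2-TZVP//B3LYP-D3(BJ)/def2-SVP in the gas phase. How much hangs on the functional? Here the same saddle point gives a barrier in electronic energy above the minimum at the reactant end of the path in the gas phase of 58.4 kcal/mol at B3LYP-D3(BJ)/def2-SVP, 62.6 kcal/mol at M06-2X/def2-TZVP and 58.9 kcal/mol at ωB97M-V/def2-TZVP.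

We go through the guesses one at a time. On the height of the climb, the blind forecast of 42.0 kcal/mol for the barrier in electronic energy above the minimum at the reactant end of the path at ωB97M-V/def2-TZVP//B3LYP-D3(BJ)/def2-SVP in the gas phase came out 16.9 kcal/mol too low. On the forming bond, the blind forecast of 2.00 Å for C4-O9 at the transition state came out 0.05 Å too long, which counts as a hit. On the breaking bond, the forecast of 2.15 Å for C1-O9 came out 0.46 Å too long. On the place of the saddle point along the path, the blind forecast that the transition state would be late does not hold: the saddle point is central.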